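`C=C[C:4]#[N+:8][O-:1].CC(C)N(C)[C:2]#[N:3]`

A vinyl group sits on C4, the carbon of the nitrile oxide, which is triple-bonded to N8, and N8 carries O1; an amino nitrogen bearing one methyl and one isopropyl group sits on C2, the carbon of the cyanamide, whose other neighbour is N3: `C=C[C:4]#[N+:8][O-:1].CC(C)N(C)[C:2]#[N:3]>>C=C[c:4]1[n:8][o:1][c:2](N(C)C(C)C)[n:3]1`. As drawn, from left to right, this step is a 1,3-dipolar cycloaddition of a nitrile oxide to a nitrile. On the left stand two open-chain molecules. The nitrile oxide has a triple bond C4-N8 and a single bond N8-O1, with a formal positive charge on N8 and a formal negative charge on O1. The cyanamide has a triple bond N3-C2, and N3 is a terminal atom that carries no substituent. On the right stands one uncharged molecule, an oxadiazole: a five-membered ring of two carbons, two nitrogens and one oxygen. Two bonds are new on the product side: C4-N3 joins the carbon of the nitrile oxide to the terminal nitrogen of the cyanamide, and O1-C2 joins the oxygen of the nitrile oxide to the cyanamide carbon. No pair of bonded atoms comes apart. Both triple bonds are gone: C4-N8 and N3-C2 are the two double bonds of the ring as drawn. Both formal charges are gone as well. Each of the ring carbons, C4 and C2, now stands between two ring heteroatoms. A reaction energy is the difference between the separate, relaxed molecules of the two sides; the energies are electronic, in the gas phase; the geometries come from B3LYP-D3(BJ)/def2-SVP and stay the same at both levels. This step's reaction energy reads -63.6 kcal/mol at B3LYP-D3(BJ)/def2-SVP and -57.0 kcal/mol at B3LYP-D3(BJ)/def2-TZVP; that is a shift of +6.6 kcal/mol. In this class, with 66 steps counted, the median shift is +5.7 kcal/mol, with eight of ten between +4.7 kcal/mol and +6.2 kcal/mol; this step, one of those counted, lies over that span. Given a further step of the class, add 5.7 kcal/mol to its reaction energy at B3LYP-D3(BJ)/def2-SVP to estimate the one at B3LYP-D3(BJ)/def2-TZVP, with a margin of 1.0 kcal/mol, as far as that span reaches from the median; such a margin covers the move from one level to the other and says nothing of the error left at the second. Applied to this step, the rule turns -63.6 kcal/mol into -57.9 kcal/mol (plus 5.7 kcal/mol); at B3LYP-D3(BJ)/def2-TZVP the calculation gives -57.0 kcal/mol, a gap of 0.9 kcal/mol, inside the margin; a step beyond the span's end nearer the median can still lie inside the margin, which is the span's longer side.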